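`CC(=O)OC[C:9]1=[C:2](Cl)[C:10](=[O:8])[C:7](=[O:6])[O:5]1`

Chlorine sits directly on C2 in `CC(=O)OC[C:9]1=[C:2](Cl)[C:10](=[O:8])[C:7](=[O:6])[O:5]1`, and an acetoxymethyl group, a methylene carrying an acetate ester through its oxygen, sits on C9. The step as drawn is `CC(=O)OC[C:9]1=[C:2](Cl)[C:10](=[O:8])[C:7](=[O:6])[O:5]1>>CC(=O)OC[C:9]([C:2](Cl)=[C:10]=[O:8])=[O:5].[C-:7]#[O+:6]`. As drawn, from left to right, this step is a loss of carbon monoxide from a furan-2,3-dione to an alpha-oxoketene.

The reactant contains a five-membered ring. Going round it, the ring runs from O5 to C9, then on through C2, C10 and C7, and back to O5. C9 and C2 share the ring's carbon-carbon double bond, so each end of that double bond carries one substituent: chlorine at C2, the acetoxymethyl group at C9. C9 also holds the ring oxygen O5. C10 carries O8 as a ketone carbonyl and stands next to C2, the carbon with the chlorine. C7 carries O6 and is bonded to O5, a cyclic ester carbonyl. The two carbonyl carbons, C10 and C7, are bonded directly to each other.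

Two bonds break in this step, O5-C7 and C7-C10. Both belong to C7, so C7 leaves the ring with O6 as `[C-:7]#[O+:6]`, carbon monoxide. C7-O6 is a double bond in the ring compound and is drawn as a triple bond in the small molecule. What remains of the ring opens to the chain of `CC(=O)OC[C:9](=[O:5])[C:2](Cl)=[C:10]=[O:8]`. O5 stays on C9, and O5-C9 rises to a double bond, giving a ketone at C9. C2-C9 drops to a single bond. C10-C2 rises to a double bond, and C10 keeps O8, so the chain ends in the ketene unit of C2, C10 and O8. The chlorine stays on C2, which now stands between the ketone carbon C9 and the ketene carbon C10. The acetoxymethyl group stays on C9, and its ester is untouched. The step makes no link between atoms that were apart in the reactant: one molecule goes in, two come out.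

Energies are electronic, at B3LYP-D3(BJ)/def2-SVP in the gas phase, counted from the minimum at the reactant end of the path; how far a bond has come means the share made of its change in Wiberg bond order between the path's two ends. 30.1 kcal/mol up to the saddle point, +20.4 kcal/mol from end to end of the path. The saddle point in numbers: O5-C7 2.16 Å (bond order 0.19) and C7-C10 2.13 Å (bond order 0.32). On the mean the two breaking bonds have come 72% of their way at the saddle point; the 158 steps of its class computed alike show a median of 69%, eight of ten between 65% and 74%: this step lies inside that span. Cut in two at their median reaction energy, +18.8 kcal/mol, these steps part so: the less uphill half has its saddle points at a median of 67%, the other half at 72%: in this class the bonds have come less far at the saddle points of the less uphill steps; this step is of the more uphill half. Beside two other classes computed alike, from the most downhill on, each with its median reaction energy and the median of how far the bonds have come at its saddle points: a 1,3-dipolar cycloaddition of an azomethine ylide to an alkyne, 123 steps: -67.2 kcal/mol, 21%; a Claisen-type [3,3]-sigmatropic rearrangement of an allyl vinyl or allyl aryl ether, sulfide or amine, 2,117 steps: -16.3 kcal/mol, 44%; this step's class, 158 steps: +18.8 kcal/mol, 69%. Over the steps of this step's class the bond in O5-C7's place is the further along at the saddle point in 78 of every 100, the one in C7-C10's place in 0; in 22 the two are level or no call can be made; in this step O5-C7 is the further along.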